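`O=[c:9]1[o:8][c:4](-c2ccc(-c3cc(F)cc(F)c3)o2)[n:6][s:3]1>>O=[C:9]=[O:8].Fc1cc(F)cc(-c2ccc([C:4]#[N+:6][S-:3])o2)c1`

`CCCc1ccc(-[c:4]2[n:6][s:3][c:9](=O)[o:8]2)o1>>CCCc1ccc([C:4]#[N+:6][S-:3])o1.O=[C:9]=[O:8]`

Read from left to right, both reactions drawn here are of one class: each is a loss of carbon dioxide from a 1,3,4-oxathiazol-2-one to a nitrile sulfide.

In both the 3,5-difluorophenyl member and the propyl member, the reacting part is the same five-membered ring of C9, O8, C4, N6 and S3. C9 carries a carbonyl oxygen outside the ring, and C4 is drawn with a double bond to N6. Two bonds break, C4-O8 and S3-C9, and no bond forms between the labelled atoms. O8 stays on C9 and S3 stays on N6, so the ring opens into two fragments. C9-O8 rises to a double bond. C4 and N6 are joined by a triple bond in the product as drawn.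

C4 also carries a furan ring, attached through a furan carbon next to the furan oxygen, and this link stays intact. The one change between the two reactions is the group on the other furan carbon bonded to that oxygen. In the 3,5-difluorophenyl member it is a benzene ring with a fluorine on each of the two positions meta to the link. In the propyl member it is a straight chain of three carbons. That group sits further off, on the opposite side of the furan from the reacting ring, and its atoms keep all their bonds. The products are carbon dioxide, which holds C9 and O8, and a nitrile sulfide, a straight run of C4, N6 and S3 on the furan, drawn with a positive charge on N6 and a negative charge on S3.

The geometries come from the gas phase for both media; gaps of 1.0 kcal/mol or less are left uncalled; the barriers are told in electronic energy, all of them at B3LYP-D3(BJ)/def2-SVP; both members' barriers are counted from the reactant at its lowest located minimum.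

The 3,5-difluorophenyl member comes to a barrier of 35.4 kcal/mol in the gas phase, the propyl member to one of 35.1 kcal/mol; with 0.3 kcal/mol between the two, the barriers are too close to call.

The 3,5-difluorophenyl member's barrier stands at 35.4 kcal/mol and the propyl member's at 33.9 kcal/mol in a conductor-like polarizable continuum model of acetonitrile; the propyl member's is the lower by 1.5 kcal/mol.

Set against the gas phase, the conductor-like model of acetonitrile moves the 3,5-difluorophenyl member's barrier by 0.0 kcal/mol and the propyl member's by -1.2 kcal/mol; the propyl member's barrier less the 3,5-difluorophenyl member's makes a gap of -0.3 kcal/mol before the change and of -1.5 kcal/mol after, a move of 1.2 kcal/mol.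

Taking the counted pairs of the class together, 189 pairs of 157 reactions, the median size of a barrier's move is 1.1 kcal/mol, that of a gap's move 0.5 kcal/mol; 1.3 kcal/mol or less holds for eight of ten gaps; among the 73 pairs with a called gap in the gas phase the order is the same in the conductor-like model of acetonitrile for 51, the other way round for none and too close to call for 22; the count holds this pair too.

Should a further pair of this class come up, the gap in the conductor-like model of acetonitrile is usually found within 1.3 kcal/mol of the gap in the gas phase; a single barrier is another matter: its median move, 1.1 kcal/mol, is at least twice the gap's, 0.5 kcal/mol; what is counted is how the change of medium carries through a pair, not the error of the continuum model.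

Here the gap moves by 1.2 kcal/mol and so lies within the 1.3 kcal/mol that eight of ten keep; and an order that cannot be called in the gas phase is called in the conductor-like model of acetonitrile: the lower barrier is the propyl member's.

How often such an estimate holds was counted on some computed cases of the class; for further cases it may hold less often.

B3LYP-D3(BJ)/def2-SVP puts the gas-phase barriers too low: on the same geometries ωB97M-V/def2-TZVP gives 43.9 kcal/mol for the 3,5-difluorophenyl member and 42.9 kcal/mol for the propyl member.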